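Chlorine on one reacting carbon, a trifluoromethyl group on the imine nitrogen and a phenyl ring on the imine carbon: those are the groups that stand on the reacting atoms in `Cl[C:5]#[N+:9][O-:7].FC(F)(F)/[N:6]=[CH:2]/c1ccccc1>>FC(F)(F)[N:6]1[C:5](Cl)=[N:9][O:7][C@@H:2]1c1ccccc1`. The step drawn here, read from left to right, is a 1,3-dipolar cycloaddition of a nitrile oxide to an imine.

The nitrile oxide `Cl[C:5]#[N+:9][O-:7]` is a chain of three atoms: C5 carries the chlorine, C5-N9 is drawn as a triple bond, and O7 is bonded to N9. N9 bears a formal plus charge and O7 a formal minus charge. The imine `FC(F)(F)/[N:6]=[CH:2]/c1ccccc1` has its double bond at N6-C2. N6 bears the trifluoromethyl group, while C2 bears the phenyl ring and one hydrogen, and the trifluoromethyl and phenyl groups are drawn on opposite sides of that double bond.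

The product `FC(F)(F)[N:6]1[C:5](Cl)=[N:9][O:7][C@@H:2]1c1ccccc1` is one neutral molecule with a ring of five atoms: two carbons, two nitrogens and one oxygen. Two bonds form: C5-N6 joins the carbon with the chlorine to the imine nitrogen, and O7-C2 joins the oxygen to the imine carbon. No bond between the labelled atoms is gone outright. C5-N9 is a double bond on the product side, where the other side has a triple bond, and N6-C2 is a single bond where the other side has a double bond. The two formal charges are gone. C2 is a stereocentre in the product, bearing hydrogen, the phenyl ring, O7 and N6, and the drawing gives one hand.

Electronic energies in the gas phase are used throughout; the geometries come from B3LYP-D3(BJ)/def2-SVP and stay the same at both levels; a reaction energy is the difference between the separate, relaxed molecules of the two sides. This step's reaction energy reads -42.4 kcal/mol at M06-2X/def2-TZVP and -46.3 kcal/mol at ωB97M-V/def2-TZVP; that is a shift of -3.9 kcal/mol. For this class (74 counted steps), the median shift is -2.8 kcal/mol and eight of ten fall between -3.5 kcal/mol and -1.8 kcal/mol; among those counted, this step lies under that span. On a further step of the class, take 2.8 kcal/mol off the value at M06-2X/def2-TZVP, and the result estimates that step's reaction energy at ωB97M-V/def2-TZVP, usually to within 1.0 kcal/mol, as far as that span reaches from the median; that margin is on the change of level alone. On this step: -42.4 kcal/mol less 2.8 kcal/mol gives -45.2 kcal/mol; the calculation at ωB97M-V/def2-TZVP has -46.3 kcal/mol; the two values lie 1.1 kcal/mol apart, outside the margin.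

How often such an estimate holds was counted on some computed cases of the class; for further cases it may hold less often.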